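`CC(O)(O)/[N:5]=[NH+:13]/[CH-:6]C` and `[H][H]` are the starting structures of the first reaction; `C=[C:11]=[C:10]=O` and `N#[C:12][CH:9]=O` are those of the second reaction.

The first of these four structures is an open chain that carries both a positive and a negative formal charge. At one end stands a carbon atom with a methyl group and two hydroxyl groups, and this carbon is bonded to N5. N5 is drawn with a double bond to N13, and N13 bears one hydrogen atom and the positive charge. N13 is bonded in turn to C6, a carbon atom with one hydrogen atom, one methyl group and the negative charge. The molecule is neutral overall, and its two charges sit on the neighbouring atoms N13 and C6. Its partner is dihydrogen, in which Ha is bonded to Hb and to nothing else.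

The product of this reaction is `CC(O)(O)[NH:5][NH:13][CH2:6]C`. C6-Hb forms and N5-Ha forms, while Ha-Hb breaks. Each atom of dihydrogen ends on a different atom of the chain: Hb on the carbon that bore the negative charge, Ha on the nitrogen next to the carbon with the two hydroxyl groups, and N13 stands between the two sites. The product is drawn free of formal charges. The bond between the two nitrogen atoms, double at the start, is drawn single at the end. C6 has become the methylene carbon of an ethyl group, and N5 and N13 bear one hydrogen atom each. The carbon with the methyl group and the two hydroxyl groups passes through unchanged.

The second reaction starts from two unsaturated molecules that carry no formal charge. In `C=[C:11]=[C:10]=O` three carbon atoms and one oxygen atom stand in a row, joined by three double bonds: a terminal methylene group, then C11, then C10, then the oxygen atom. In `N#[C:12][CH:9]=O` the carbon C9 of a formyl group is bonded directly to the carbon C12 of a cyano group.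

The product is `C=[C:11]([C:10](=O)[C:12]#N)[CH:9]=O`. C10-C12 forms and C11-C9 forms, C9-C12 breaks, and C10-C11 drops to a single bond. The formyl group and the cyano group, joined to each other at the start, end on neighbouring carbon atoms of what was the cumulated chain, the formyl group on C11 and the cyano group on C10. C11 keeps its double bond to the methylene group, and C10 keeps its double bond to oxygen and now stands between C11 and C12. The reacting atoms C9, C12, C10 and C11 form a ring of four atoms at the transition state. Every hydrogen atom of this reaction stays where it was drawn, two on the methylene group and one on C9.

Read off the drawings, the two reactions share a plan. In each, a single bond of one partner is given up, its two ends are attached to the other partner, and an open-chain product results; in each, two bonds form and one breaks. They part in much else. The bond given up joins two hydrogen atoms in one case and two carbon atoms in the other. The two ends of dihydrogen arrive at N5 and C6, which are kept apart by N13. The formyl and cyano groups arrive at C11 and C10, which are bonded to each other. The accepting chain bears formal charges, hydroxyl groups and two nitrogen atoms in one case, and is a charge-free row of carbon atoms closed by oxygen in the other. Read against the lists of changing bonds, one or more of the bonds that form or break in the first reaction end at a hydrogen atom, in the second reaction none does; both start from two molecules and end as one.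

The level is ωB97M-V/def2-TZVP on geometries from B3LYP-D3(BJ)/def2-SVP in the gas phase throughout; each barrier is counted from the separated molecules. A frequency calculation at B3LYP-D3(BJ)/def2-SVP gives the zero-point and thermal terms; the temperature is 298.15 K. The barrier of the first reaction, kind by kind, in kcal/mol: 20.7 (electronic energy), 24.5 (with zero-point energy), 22.4 (enthalpy), 32.0 (free energy, harmonic, 1 atm), 29.8 (free energy, low modes after Grimme, 1 M). The barrier of the second reaction, kind by kind, in kcal/mol: 19.9 (electronic energy), 21.3 (with zero-point energy), 20.4 (enthalpy), 32.9 (free energy, harmonic, 1 atm), 31.3 (free energy, low modes after Grimme, 1 M). From 1 atm to 1 M both free-energy barriers fall by 1.9 kcal/mol at 298.15 K (RT ln 24.46): in each reaction two molecules become one saddle point. The low modes' treatment after Grimme moves the first reaction's barrier by about -0.2 and the second's by about +0.3 kcal/mol in the last step, apart from the standard state.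

For the uptake of dihydrogen and the exchange among four carbon atoms set side by side, in electronic energy the two barriers lie within 1.0 kcal/mol of each other; in free energy (low modes after Grimme, 1 M) the second reaction's is the higher by 1.5 kcal/mol. The uptake of dihydrogen can be set beside its computed relatives: among the 2,279 reactions from two molecules with a hydrogen among the atoms whose bonds form or break the zero-point step has a median of -0.6 and its first and last tenth at -2.8 and +1.4 kcal/mol: the first reaction's, +3.8 kcal/mol, lies above the last. Likewise for the exchange among four carbon atoms, the second reaction's zero-point step, +1.4 kcal/mol, lies between the first and the last tenth of the 346 reactions from two molecules with no hydrogen among the atoms whose bonds form or break, whose changing bonds close a ring of four: median +1.3, first and last tenth +0.5 and +2.3 kcal/mol. Between the two cases themselves, zero-point energy shifts the second reaction's barrier by +1.4 and the first reaction's by +3.8 kcal/mol; 2.4 kcal/mol lies between the two steps, and the lower one is the second reaction's. Counted off the drawings, the bonds that end at hydrogen are ten in the charged chain, one in dihydrogen, two on the methylene group and one on the formyl group; the first reaction has eleven modes above 2,500 cm-1 in the two separate molecules and ten at the saddle point; the second has three and three; in both the first count equals the number of bonds to hydrogen atoms. In the calculation, of the two zero-point steps the modes above 2,500 cm-1 give -6.0 in the first reaction and +0.2 kcal/mol in the second, 6.2 kcal/mol apart, the lower in the first reaction; all other modes together give +9.8 in the first and +1.2 kcal/mol in the second. Against the run of pairs of this kind, of which 72 in 100 show it, the reaction with a hydrogen among the atoms whose bonds form or break does not have the lower zero-point step.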